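`COC(OC)[C-:9]([C:5](C)=[CH2:7])[N+:8](C)=[CH2:4]`

Question: what does exchanging the group on C9 do to a ring closure, from its barrier to the point where the step ends?

The single change is that group: a dimethoxymethyl group in `[CH2:7]=[C:5](C)[C-:9](C(OC)OC)[N+:8](=[CH2:4])C`, a trimethylsilyl group in `[CH2:7]=[C:5](C)[C-:9]([N+:8](=[CH2:4])C)[Si](C)(C)C`. The atom bound to C9 is a carbon bearing two methoxy groups in the one member and a silicon bearing three methyl groups in the other. Everything else is shared. C9 carries the formal negative charge and is bonded to N8 and C5. N8 carries the formal positive charge, a methyl group and a double bond to the methylene end C4. C5 carries a methyl group and a double bond to the methylene end C7. The dimethoxymethyl member reacts as `COC(OC)[C-:9]([C:5](C)=[CH2:7])[N+:8](C)=[CH2:4]>>COC(OC)[C:9]1=[C:5](C)[CH2:7][CH2:4][N:8]1C`, and the trimethylsilyl member as `C[Si](C)(C)[C-:9]([C:5](C)=[CH2:7])[N+:8](C)=[CH2:4]>>C[Si](C)(C)[C:9]1=[C:5](C)[CH2:7][CH2:4][N:8]1C`.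

One new bond forms, C4-C7. In the same step C9-C5 rises to a double bond, while N8-C4 and C5-C7 each drop to a single bond. Each product holds a five-membered ring with one nitrogen atom. The varied group stands on neither end of the new bond: C9 sits next to C5 and N8.

Three questions are open. How high is the barrier in each member? Where on the path does each transition state stand? And how do the atoms of the new bond and the end of the step compare between the members?

A convention for the energies: unless something else is named, an energy here is an electronic energy at ωB97M-V/def2-TZVP on geometries from B3LYP-D3(BJ)/def2-SVP in the gas phase and a barrier is counted from the reactant at its lowest located minimum. With the group on C9 exchanged, from the dimethoxymethyl member to the trimethylsilyl member the barrier in electronic energy above the reactant at its lowest located minimum at ωB97M-V/def2-TZVP//B3LYP-D3(BJ)/def2-SVP in the gas phase goes up by 3.3 kcal/mol, from 7.1 kcal/mol to 10.4 kcal/mol.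

The barriers lead to the saddle points themselves. For the description of these structures, by bond order is meant the Wiberg bond order in the IAO basis, by charge the IAO charge, at B3LYP-D3(BJ)/def2-SVP. Along the path from each reactant, the transition state is early in both members.

The group on C9 stands two bonds from C4 through N8, and two bonds from C7 through C5. What charge sits on these two atoms as they join? In the calculation, the two members are about the same in the charge on C4 and the charge on C7, all at the transition state.

There remains the end of the step. With C4-C7 in place and C9-C5 a double bond, each member has reached its ring. For these two rings, the reaction energy in electronic energy between the reactant and the product, each at its lowest located minimum at ωB97M-V/def2-TZVP//B3LYP-D3(BJ)/def2-SVP in the gas phase for the dimethoxymethyl member, -49.6 kcal/mol, is lower than that for the trimethylsilyl member, -46.1 kcal/mol.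

The method behind the geometries offers a second view of the pair: the barrier in electronic energy above the reactant at its lowest located minimum at B3LYP-D3(BJ)/def2-SVP in the gas phase for the dimethoxymethyl member, 7.5 kcal/mol, is lower than that for the trimethylsilyl member, 9.9 kcal/mol.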